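Which bonds have to be made and which broken, label by label, in `C[c:8]1[n:6][n:3][cH:4][n:5][n:1]1.CC[C:7](C)=[CH2:11]>>CC[C@@:7]1(C)[C@@H:4]2[N:3]=[N:6][C@@:8](C)([N:1]=[N:5]2)[CH2:11]1`?

The step drawn here, read from left to right, is a Diels-Alder reaction of an azine with an alkene.

What are the two molecules? The azine `C[c:8]1[n:6][n:3][cH:4][n:5][n:1]1` is a six-membered ring of four nitrogens and two carbons, and the ring order is C8, N6, N3, C4, N5, N1. C8 carries a methyl group and C4 carries a hydrogen. The four nitrogens carry no substituent, and neither molecule has a formal charge. The alkene `[CH2:11]=[C:7](C)CC` has its double bond between C7 and C11. C11 is a methylene end, and C7 carries a methyl group and an ethyl group.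

Which bonds are new? Two bonds form and none breaks. C8-C11 forms between the methyl-bearing ring carbon and the methylene end. C4-C7 forms between the hydrogen-bearing ring carbon and the alkene carbon with the methyl and ethyl groups.

What becomes of the bonds already present? C11-C7 drops to a single bond. In the ring, the four carbon-nitrogen bonds C8-N1, C8-N6, N5-C4 and N3-C4 each drop to a single bond. N1-N5 rises to a double bond, and N6-N3 rises to a double bond. Within the methyl and ethyl groups, no bond changes.

What is new in the product? The product `CC[C@:7]1(C)[CH2:11][C@:8]2(C)[N:1]=[N:5][C@H:4]1[N:3]=[N:6]2` is bicyclic. C4 and C8 are now bridgehead carbons, linked by three two-atom bridges: N3 and N6, N5 and N1, C7 and C11. C8 now bears C11 beside its methyl group, C4 bears C7 beside its hydrogen, and C7 bears C4 beside its methyl and ethyl groups.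

Both barriers count from the separated molecules, at B3LYP-D3(BJ)/def2-SVP in the gas phase, with geometries and harmonic frequencies of that level; in this class two molecules meet at the saddle point.

Zero-point energy is what a molecule's vibrations keep at absolute zero; a barrier takes in its change from starting point to saddle point.

In electronic energy 9.5 kcal/mol, with zero-point energy 11.4 kcal/mol: this reaction's correction comes to +1.9 kcal/mol.

Over 223 counted reactions of the class: a median of +1.8 kcal/mol, +1.5 kcal/mol to +2.1 kcal/mol for four in five.

For a further reaction of the class: its electronic barrier plus 1.8 kcal/mol, margin 0.3 kcal/mol: enough in at least four of five counted reactions.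

Here: 9.5 kcal/mol plus 1.8 kcal/mol makes 11.3 kcal/mol, against 11.4 kcal/mol computed: 0.1 kcal/mol apart, inside the margin.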